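The groups on and next to the reacting atoms can be read straight off the drawing: `CC(=O)[C:2]1=[CH:5][C@H:3](c2ccccc2)[O:8][C:9](=O)[CH2:6]1>>CC(=O)[C:2](/[CH:5]=[CH:3]/c1ccccc1)=[CH2:6].O=[C:9]=[O:8]`. As drawn, from left to right, this step is a retro-hetero-Diels-Alder loss of carbon dioxide from a 3,6-dihydro-2-pyranone to a diene.

The reactant is a six-membered ring made of C2, C5, C3, O8, C9 and C6. C3 carries a phenyl group and one hydrogen, is a stereocentre, and is bonded to the ring oxygen O8. O8 is also bonded to C9, the carbonyl carbon of a cyclic ester. C6 is a methylene group between that carbonyl carbon and C2. C2 carries an acetyl group and is double-bonded to C5, which bears one hydrogen.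

Two bonds break: C6-C9 and C3-O8. C9 leaves with both its oxygens as carbon dioxide, and O8-C9 rises to a double bond. C2-C5 drops to a single bond. C6-C2 rises to a double bond, which makes C6 a methylene end. C5-C3 rises to a double bond, and the drawing places the phenyl group and C2 trans across it. C3 is no stereocentre in the product, a diene with the acetyl group on the inner carbon C2 and the phenyl group on the end carbon C3.

Barriers are told in electronic energy, at B3LYP-D3(BJ)/def2-SVP; as its zero a barrier has the reactant at its lowest located minimum; every structure stays as optimised in the gas phase; a solvent model changes the energy alone. From the gas phase to a conductor-like polarizable continuum model of acetonitrile this step's barrier goes from 31.3 kcal/mol to 28.3 kcal/mol: the change of medium shifts the barrier by -3.0 kcal/mol. Taking the 493 counted steps of the class together, this change of medium moves the barrier by -2.4 kcal/mol in the median; -4.2 kcal/mol to -0.8 kcal/mol covers eight of ten steps; this step is one of the counted; it lies within that span. If a further step of this class is in question, the barrier in the conductor-like model of acetonitrile is estimated as the one in the gas phase less 2.4 kcal/mol; that estimate has a margin of 1.8 kcal/mol, the farthest that the span runs from its median; what the margin covers is the shift's spread among the counted steps, not a model's error; with 1.8 kcal/mol of margin on 2.4 kcal/mol, eight cases of ten share the sign of the shift, while its size runs from -4.2 kcal/mol to -0.8 kcal/mol. Carried out on this step, the rule gives 31.3 kcal/mol less 2.4 kcal/mol, that is 28.9 kcal/mol; computed in the conductor-like model of acetonitrile, the barrier is 28.3 kcal/mol, so that 0.6 kcal/mol lies between the two, inside the margin; with nothing taken off the gap would be 3.0 kcal/mol. This step's gas-phase barrier is better taken from ωB97M-V/def2-TZVP, which on the same geometries gives 39.1 kcal/mol.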